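Let us take this case in the order in which a forecaster met it. What could the forecaster see? The drawn structures, the list of bonds that change, and the question asked. What could it not see? Any number from the calculation.

Start where it started, with the reactant `C=C/C=C(\C=C)c1ccc(C)cc1`, written with labels as `Cc1ccc(/[C:4](=[CH:7]/[CH:9]=[CH2:6])[CH:5]=[CH2:2])cc1`. You have a chain of six carbons: C2, C5, C4, C7, C9, C6. Three double bonds are drawn along it, and the two ends, C2 and C6, are methylene carbons. A tolyl group stands on C4. The product is `Cc1ccc([C:4]2=[CH:5][CH2:2][CH2:6][CH:9]=[CH:7]2)cc1`, a six-membered ring with two double bonds. What has to happen? C6-C2 forms. C6-C9, C7-C4 and C5-C2 each drop to a single bond. C9-C7 and C4-C5 each rise to a double bond. The double bond between C4 and C7 is drawn with both vinyl arms on the same side.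

Now the reasoning from the structures alone. The forecaster reasoned that the drawn geometry already suits ring closure, so that no isomerisation should come beforehand. It reasoned that the two ends carry no substituent, and it expected no electronic push or pull at the new bond. For the barrier, the forecaster thought of the unsubstituted triene as a reference, and it expected the aryl group on C4 to press the arms toward each other and take something off that reference value. For the geometry, the forecaster pictured a saddle point with the ends still apart, and it expected a separation between the open chain's and the final single bond's. How would the saddle point lie along the path? The forecaster judged the reaction to be exothermic, so it expected an early transition state.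

So much for what the structures suggest to a reader; now you follow the computed path. As to its shape, the path has a single stage, and the saddle point carries a single imaginary frequency of 577i cm-1. Where are the two methylene ends at that point? The optimised structure has C6-C2 at 2.26 Å at the transition state, against C6-C2 at 1.53 Å at the product end of the path. On this distance, the blind forecast of 2.15 Å for C6-C2 at the transition state was 0.11 Å too short, which counts as a hit.

How high is the climb? You need a convention before any energy: the level is ωB97M-V/def2-TZVP//B3LYP-D3(BJ)/def2-SVP in the gas phase and the energies are given in electronic energy, unless something else is named; a barrier is counted from the minimum at the reactant end of the path. With that fixed, ring closure has a barrier in electronic energy above the minimum at the reactant end of the path at ωB97M-V/def2-TZVP//B3LYP-D3(BJ)/def2-SVP in the gas phase that comes to 23.5 kcal/mol. The blind forecast of 26.0 kcal/mol for the barrier in electronic energy above the minimum at the reactant end of the path at ωB97M-V/def2-TZVP//B3LYP-D3(BJ)/def2-SVP in the gas phase was 2.5 kcal/mol too high. From end to end the calculation finds a -26.5 kcal/mol reaction energy in electronic energy between the minima at the two ends of the path at ωB97M-V/def2-TZVP//B3LYP-D3(BJ)/def2-SVP in the gas phase.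

How far have the bonds come at the top? A word on definitions: bond orders are Wiberg bond orders in the IAO basis and charges are IAO charges, at B3LYP-D3(BJ)/def2-SVP. The new bond shows a C6-C2 bond order of 0.42 at the transition state, and C6-C2 stands at 41% of its change in bond order. Around the chain you then meet a C6-C9 bond order of 1.47, a C7-C4 bond order of 1.37 and a C5-C2 bond order of 1.49. The remaining two bonds show a C9-C7 bond order of 1.44 and a C4-C5 bond order of 1.37. And the charges at the two ends? C6 carries a charge of -0.28 e on C6 at the reactant end of the path and a charge of -0.27 e on C6 at the transition state. C2 carries a charge of -0.28 e on C2 at the reactant end of the path and a charge of -0.26 e on C2 at the transition state. That leaves the place of the saddle point on the path: the blind forecast that the transition state would be early does not hold: the saddle point is central.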